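`C[S@+:1]([CH2-:4])[CH2:8][CH2:6]c1cccc(Cl)c1`

Which bonds change in this sulfonium ylide step, and what margin do I keep on a further step of its class?

Start with what is drawn around the reacting atoms. S1 bears the formal positive charge and carries a methyl group, the methylene C4 and the methylene C8. C4 bears the formal negative charge. C8 is bonded to C6, and C6 carries a meta-chlorophenyl ring and two hydrogens, one of them H6. Drawn in full, the step is `C[S@+:1]([CH2-:4])[CH2:8][CH2:6]c1cccc(Cl)c1>>C[S:1][CH3:4].Clc1cccc([CH:6]=[CH2:8])c1`. The step drawn here, read from left to right, is an alpha',beta elimination of a free sulfonium ylide over five centres, the ylide carbon taking the beta hydrogen, giving an alkene and a sulfide.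

Now take the two sides. On the left stands one molecule, the ylide `[CH2-:4][S@@+:1](C)[CH2:8][CH2:6]c1cccc(Cl)c1`. On the right stand two molecules, the sulfide `C[S:1][CH3:4]`, which is dimethyl sulfide, and the alkene `[CH2:8]=[CH:6]c1cccc(Cl)c1`, which is meta-chlorostyrene. H6-C4 is the new bond, and it turns C4 into the second methyl group on S1. H6-C6 is gone, H6 passing from C6 to C4. C8-S1 is gone too. C6-C8 rises to a double bond, with C8 as the methylene end and C6 carrying the ring and one hydrogen. The right side has no formal charges.

Only the level of the energy changes: the geometries are those of B3LYP-D3(BJ)/def2-SVP; the comparison is of electronic energies in the gas phase; reaction energies are differences between the separate, relaxed molecules of the two sides. For this step the calculation gives a reaction energy of -32.6 kcal/mol at B3LYP-D3(BJ)/def2-SVP and of -30.0 kcal/mol at B3LYP-D3(BJ)/def2-TZVP; the shift is +2.6 kcal/mol. Over 50 counted steps of this class, the same change of level shifts the reaction energy by +2.0 kcal/mol in the median, by +0.7 kcal/mol to +2.6 kcal/mol in eight of ten; this step, one of those counted, lies at the upper end of that span. As to a further step of the class, add 2.0 kcal/mol to its reaction energy at B3LYP-D3(BJ)/def2-SVP to estimate the one at B3LYP-D3(BJ)/def2-TZVP, with a margin of 1.3 kcal/mol, that span's farthest reach from its median; that margin is on the change of level alone. On this step: -32.6 kcal/mol plus 2.0 kcal/mol gives -30.6 kcal/mol; the calculation at B3LYP-D3(BJ)/def2-TZVP has -30.0 kcal/mol, 0.6 kcal/mol away, inside the margin.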